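The question: how high is the barrier of the step `COC(=O)O[c:4]1nc[cH:7][n:1][n:3]1.Fc1ccccc1[C:5]#[CH:2]>>COC(=O)O[c:4]1nc[cH:7][c:5](-c2ccccc2F)[cH:2]1.[N:1]#[N:3]`, and which numbers can be quoted for its one saddle point?

The bonds C4-C2 and C7-C5 have to form, and the bonds C4-N3 and N1-C7 have to break. In the six-membered ring of `COC(=O)O[c:4]1nc[cH:7][n:1][n:3]1`, C2 and C5 of `C#Cc1ccccc1F` take the places of N3 and N1. N1 and N3 leave as `N#N`, and `COC(=O)Oc1cc(-c2ccccc2F)ccn1` remains. How high does the saddle point between these two ends lie, and how does that height depend on the kind of energy, the level and the medium?

As drawn, from left to right, this step is a Diels-Alder reaction of a triazine or pyridazine with an alkyne in which dinitrogen leaves in the same kinetic step.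

From the saddle point the path followed at this level leads down to the aromatic ring and dinitrogen and passes the bicyclic adduct's geometry without stopping at a minimum.

As a convention, energies are given in electronic energy at ωB97M-V/def2-TZVP//B3LYP-D3(BJ)/def2-SVP in the gas phase and a barrier is counted from the separated molecules, unless something else is named. On this footing the step faces a 22.9 kcal/mol barrier at ωB97M-V/def2-TZVP//B3LYP-D3(BJ)/def2-SVP in the gas phase, in electronic energy, above the separated molecules.

What becomes of that number from one kind of energy to the next? The first stop is a 23.3 kcal/mol barrier at ωB97M-V/def2-TZVP//B3LYP-D3(BJ)/def2-SVP in the gas phase, in electronic energy with zero-point energy, above the separated molecules. The second stop is a 22.9 kcal/mol barrier at ωB97M-V/def2-TZVP//B3LYP-D3(BJ)/def2-SVP in the gas phase, in enthalpy, above the separated molecules. The free energy of activation is the difference in Gibbs free energy between the saddle point and the separated reactants in their standard state. Here the calculation arrives at a 37.1 kcal/mol barrier at ωB97M-V/def2-TZVP//B3LYP-D3(BJ)/def2-SVP in the gas phase, in free energy (harmonic, 1 atm), above the separated molecules, and the barrier, counted from the separated molecules, rises by 14.2 kcal/mol when free energy (harmonic, 1 atm) takes the place of electronic energy at B3LYP-D3(BJ)/def2-SVP in the gas phase. The treatment of the low modes comes next, and it brings a 38.0 kcal/mol barrier at ωB97M-V/def2-TZVP//B3LYP-D3(BJ)/def2-SVP in the gas phase, in free energy (low modes after Grimme, 1 atm), above the separated molecules. The choice of standard state is the last one, and it leads to a 35.2 kcal/mol barrier at ωB97M-V/def2-TZVP//B3LYP-D3(BJ)/def2-SVP in the gas phase, in free energy (harmonic, 1 M), above the separated molecules and to a 36.1 kcal/mol barrier at ωB97M-V/def2-TZVP//B3LYP-D3(BJ)/def2-SVP in the gas phase, in free energy (low modes after Grimme, 1 M), above the separated molecules.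

What do other levels give on the same geometries? Keeping the structures of the saddle point and of the minima on both sides as B3LYP-D3(BJ)/def2-SVP gave them, the barrier in electronic energy above the separated molecules in the gas phase is 18.5 kcal/mol at B3LYP-D3(BJ)/def2-SVP, 19.2 kcal/mol at M06-2X/6-31G(d), 22.4 kcal/mol at ωB97X-D/def2-SVP and 22.9 kcal/mol at ωB97M-V/def2-TZVP. Set against the level of the geometry itself, in electronic energy in the gas phase, the change from B3LYP-D3(BJ)/def2-SVP to M06-2X/6-31G(d)//B3LYP-D3(BJ)/def2-SVP moves the barrier, counted from the separated molecules, by 0.7 kcal/mol: the two values count as about the same. The second comparison is this: in electronic energy in the gas phase, the change from B3LYP-D3(BJ)/def2-SVP to ωB97X-D/def2-SVP//B3LYP-D3(BJ)/def2-SVP raises the barrier, counted from the separated molecules, by 3.9 kcal/mol.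

What does a continuum medium do? With acetonitrile, the barrier, counted from the separated molecules, rises by 2.1 kcal/mol on the way from the gas phase into a conductor-like polarizable continuum model of acetonitrile, at B3LYP-D3(BJ)/def2-SVP, in electronic energy, and the barrier, counted from the separated molecules, rises by 3.0 kcal/mol on the way from the gas phase into the SMD (solvation model based on density) continuum model of acetonitrile, at B3LYP-D3(BJ)/def2-SVP, in electronic energy. With toluene, the barrier, counted from the separated molecules, rises by 1.2 kcal/mol on the way from the gas phase into a conductor-like polarizable continuum model of toluene, at B3LYP-D3(BJ)/def2-SVP, in electronic energy, and the barrier, counted from the separated molecules, rises by 2.5 kcal/mol on the way from the gas phase into the SMD (solvation model based on density) continuum model of toluene, at B3LYP-D3(BJ)/def2-SVP, in electronic energy.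

Where does the step lead? The step has a reaction energy of -92.9 kcal/mol at B3LYP-D3(BJ)/def2-SVP in the gas phase, in electronic energy, between the minima at the two ends of the path. It also has a reaction energy of -97.3 kcal/mol at ωB97M-V/def2-TZVP//B3LYP-D3(BJ)/def2-SVP in the gas phase, in electronic energy, between the minima at the two ends of the path.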